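In `C[C:8](C)=[CH2:9].Clc1ccc([C:5](=[O:4])[O:6][OH:2])cc1>>C[C:8]1(C)[CH2:9][O:2]1.Clc1ccc([C:5]([OH:4])=[O:6])cc1`, C9-O2, C8-O2 and H2-O4 form, while O2-H2 and O2-O6 break. C9-C8 drops to a single bond, O6-C5 rises to a double bond and C5-O4 drops to a single bond. The oxygen O2 passes from the peroxy acid `[O:4]=[C:5]([O:6][OH:2])c1ccc(Cl)cc1` to the alkene `C=C(C)C`, and H2 passes from O2 to O4 inside the acid.

Now the one change. The alkene `[CH2:9]=[C:8](C)C` carries two methyl groups on C8; the alkene `[CH2:9]=[C:8](C)Br` carries one methyl group and one bromine atom there, and the peroxy acid stays as it was. These are the methyl member and the bromo member. The varied group stands directly on C8, an atom that receives a new bond to O2, and C9 is its neighbour. What does this swap do to the barrier, and what does it do to each of the two new bonds to O2?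

How high is the barrier in each member? What follows is electronic energy at ωB97M-V/def2-TZVP on geometries from B3LYP-D3(BJ)/def2-SVP in the gas phase, with each barrier counted from the separated molecules, wherever nothing else is named. In the calculation, from the methyl member to the bromo member the barrier in electronic energy above the separated molecules at ωB97M-V/def2-TZVP//B3LYP-D3(BJ)/def2-SVP in the gas phase goes up by 5.3 kcal/mol, from 19.8 kcal/mol to 25.1 kcal/mol.

Where do the two transition states stand on the path? Charges are IAO charges and bond orders are Wiberg bond orders in the IAO basis, at B3LYP-D3(BJ)/def2-SVP. The transition state is early in both members.

The group stands on C8. The next bond to ask about is C8-O2. How long is it at each saddle point? C8-O2 at the transition state of the methyl member, 2.16 Å, is shorter than that bond at the transition state of the bromo member, 2.26 Å. C9-O2 is the other new bond to the same oxygen, at the neighbouring carbon. How long is that one? C9-O2 at the transition state of the methyl member, 2.07 Å, is longer than that bond at the transition state of the bromo member, 1.93 Å. Set side by side within each member, C8-O2 at the transition state of the methyl member, 2.16 Å, is longer than C9-O2, 2.07 Å, and C8-O2 at the transition state of the bromo member, 2.26 Å, is longer than C9-O2, 1.93 Å. At the transition state of the bromo member, C8-O2 is less advanced than C9-O2.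

What charge sits on C8, the carbon that bears the change? The charge on C8 at the transition state of the methyl member, 0.14 e, is more positive than that at the transition state of the bromo member, 0.04 e.

What of the peroxide bond and the moving hydrogen? The two members are about the same in the H2-O4 distance, the O2-H2 distance, the O2-O6 distance, the charge on O2, the charge on H2, the charge on O6 and the charge on O4, all at the transition state. Between O2-O6 and H2-O4, which has come further in each member? O2-O6 is further along than H2-O4 at the transition state of the methyl member, and O2-O6 is further along than H2-O4 at the transition state of the bromo member. And C9-O2 beside H2-O4? At the transition state of the methyl member, H2-O4 is less advanced than C9-O2, and at the transition state of the bromo member, H2-O4 is less advanced than C9-O2.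

Where does the step end? The epoxides `CC1(C)CO1` and `C[C@]1(Br)CO1` leave beside the acid `O=C(O)c1ccc(Cl)cc1`. The reaction energy in electronic energy between the separate, relaxed molecules of the two sides at ωB97M-V/def2-TZVP//B3LYP-D3(BJ)/def2-SVP in the gas phase for the methyl member, -52.0 kcal/mol, is lower than that for the bromo member, -50.9 kcal/mol.

The geometry calculation carries barriers of its own: the barrier in electronic energy above the separated molecules at B3LYP-D3(BJ)/def2-SVP in the gas phase for the methyl member, 9.5 kcal/mol, is lower than that for the bromo member, 13.9 kcal/mol.

Does the barrier go along with the C8-O2 distance at the transition state?

In this pair the lower barrier in electronic energy above the separated molecules at ωB97M-V/def2-TZVP//B3LYP-D3(BJ)/def2-SVP in the gas phase goes with the shorter C8-O2 distance at the transition state.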